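The structures as drawn: `n1nc(cc[c:6]1[O-:1])-c1ccc(-n2c3c(CCCC3)nc2)cc1.[CH3:9][Br:7]>>c1[c:6]([O:1][CH3:9])nnc(c1)-c1ccc(cc1)-n1c2c(nc1)CCCC2.[Br-:7]`.

In the substrate, O1 bears the negative formal charge and sits on C6, a ring carbon. One ring neighbour of C6 is a nitrogen, and the other is a carbon bearing hydrogen. That ring has six atoms, two of them adjacent nitrogens. Its other carbon next to nitrogen carries a benzene ring, and that benzene ring carries a fused bicyclic group. In the bromomethane, C9 bears three hydrogens and Br7, and nothing else.

What happens here is a halide displacement at carbon by an aryloxide.

Which bonds have to change? O1-C9 forms and C9-Br7 breaks, both at C9, in the same step. On the product side, O1 carries the methyl group and Br7 stands alone as bromide.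

How long are these two bonds at the transition state? The optimised structure has O1-C9 of length 2.01 Å and C9-Br7 at 2.39 Å at the transition state. For comparison, the computation finds C9-Br7 measuring 1.97 Å in the path's first minimum and O1-C9 at 1.45 Å at the path's product end.

How do the three atoms line up around C9? The calculation places them with O1-C9-Br7 at 175° at the transition state.

How far has each bond changed? Here GFN2-xTB supplied both the charges and the Wiberg bond orders. The optimised structure carries an O1-C9 bond order of 0.33 in the transition state and a C9-Br7 bond order of 0.57.

What about the bond from the reacting oxygen into the ring? O1-C6 is drawn single on both sides. The computed structure has an O1-C6 bond order of 1.40.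

Which partner gives electrons? The substrate has given up charge at the transition state, and the bromomethane has taken up charge at the saddle point.

How high is the step?

The source of the energies and coordinates is a neural network potential named OrbMol v2. Energies are gas-phase free energy (Grimme's treatment of low modes, 298 K, 1 atm), counted from the partners' complex, unless noted. The calculation arrives at a barrier of 15.8 kcal/mol. The path was followed from one initial conformer. The potential approximates ωB97M-V/def2-TZVPD.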